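Start with what sits on the reacting atoms. The diazo compound `Clc1ccc([CH:7]=[N+:9]=[N-:3])cc1` carries a para-chlorophenyl ring and one hydrogen on C7. C7 is drawn with a double bond to N9, which bears the formal positive charge, and N9 is double-bonded to the terminal N3, which bears the formal negative charge. The alkyne `FC(F)(F)[C:4]#[CH:2]` has a trifluoromethyl group on C4 and only a hydrogen on C2. In the product `FC(F)(F)[C:4]1=[CH:2][C@H:7](c2ccc(Cl)cc2)[N:9]=[N:3]1` these five atoms make up one ring, with the aryl group still on C7 and the trifluoromethyl group still on C4.

Reading the two sides against each other gives the list of changes. C7-C2 forms, linking the aryl-bearing carbon to the unsubstituted alkyne carbon. N3-C4 forms, linking the terminal nitrogen to the carbon with the trifluoromethyl group. C7-N9 drops to a single bond. The triple bond C2-C4 is drawn as a double bond in the ring. The reacting atoms form a ring of five atoms at the transition state.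

Three things are open. Where on the path does the transition state lie? How high is it? Do the bond changes come in one go, or is there a pause between them?

A word on terms comes next: by bond order is meant the Wiberg bond order in the IAO basis. For the energies, unless something else is named, an energy here is an electronic energy at B3LYP-D3(BJ)/def2-SVP in the gas phase, and a barrier is counted from the complex of the two partners.

Now walk the path from the reactant end and stop at the top of the hill. The things to look at there are the two gaps that have to close, one from C7 to C2 and one from N3 to C4. In the calculation, at 32% of the stretch of the path in which the bonds change the electronic energy at B3LYP-D3(BJ)/def2-SVP in the gas phase is 14.2 kcal/mol above the complex of the two partners, with C7-C2 at 2.24 Å (bond order 0.30), N3-C4 at 2.32 Å (0.23). As for its place on the way, judged by how far the bond changes have come, the transition state is early.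

That top point sets the height of the climb, which comes out as a barrier of 14.2 kcal/mol in electronic energy above the complex of the two partners at B3LYP-D3(BJ)/def2-SVP in the gas phase. Energies recomputed on the same geometries yield a barrier of 15.2 kcal/mol in electronic energy above the complex of the two partners at ωB97M-V/def2-TZVP//B3LYP-D3(BJ)/def2-SVP in the gas phase.

What of the course of the bond changes over the whole stretch? Here along the path the bonds change in one stage. For the carbon-carbon link, C7-C2 reaches half of its change at 45% of the stretch of the path in which the bonds change. For the nitrogen-carbon link, N3-C4 reaches half of its change at 56% of that stretch.

What remains is the product end. The points to check are whether both contacts now have the lengths of ordinary single bonds in a ring, and where the energy stands against the starting complex. The computed path shows that at 99% of the stretch of the path in which the bonds change the electronic energy at B3LYP-D3(BJ)/def2-SVP in the gas phase is 35.8 kcal/mol below the complex of the two partners, with C7-C2 at 1.54 Å (bond order 0.99), N3-C4 at 1.53 Å (0.99).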